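In `C[C:1](=O)[NH:8]C[C@@H:9](C)[O:3]O>>C[C:1](=O)[O:3]O.C[C@@H:9]1C[NH:8]1` the bonds to be made are C9-N8 and C1-O3, and the bonds to be broken are C9-O3 and N8-C1. This step is classed by the bonds that change in it: a carbon-nitrogen bond forms, a carbon-oxygen bond forms, a carbon-nitrogen bond breaks and a carbon-oxygen bond breaks; the other members are steps that start from one molecule, taken from two public data sets and computed anew, that share this pattern. For the class it counts which bonds change and which of them share an atom, nothing else in the molecule; no member has more than 10 non-hydrogen atoms. The reactant `C[C:1](=O)[NH:8]C[C@@H:9](C)[O:3]O` is one open-chain molecule with a secondary amide at one end and a hydroperoxide at the other, the two linked through a methylene carbon that joins N8 to C9. At the amide end, C1 is the carbonyl carbon: it bears a methyl group and the carbonyl oxygen as well as N8, and N8 carries one hydrogen and the methylene carbon. At the hydroperoxide end, C9 is a stereocentre carrying a hydrogen, a methyl group, the methylene carbon and O3, and O3 is the inner oxygen of the hydroperoxide group, bonded to C9 and to the terminal hydroxyl oxygen. At the saddle point the reacting atoms C1, N8, C9 and O3 form a ring of four atoms. The step yields two molecules. The aziridine `C[C@@H:9]1C[NH:8]1` has a new three-membered ring of N8, the methylene carbon and C9, with N8 now bearing C9 in place of C1. Peroxyacetic acid, `C[C:1](=O)[O:3]O`, has O3 on C1 in place of N8. Counted from the minimum at the reactant end of the path: electronic energies, gas phase, geometries from B3LYP-D3(BJ)/def2-SVP throughout. The barrier of this step: 85.8 kcal/mol at B3LYP-D3(BJ)/def2-SVP; 86.6 kcal/mol at ωB97M-V/def2-TZVP; the move, +0.8 kcal/mol. Eight of ten of the 107 steps of its class computed alike show a move between -1.9 kcal/mol and +6.9 kcal/mol, with a median of +1.4 kcal/mol: this step lies inside that span. A median move of +1.4 kcal/mol is less than the scatter around it: the allowance counts for more than the median; for a next step computed alike expect the barrier at ωB97M-V/def2-TZVP within 5.5 kcal/mol of its barrier at B3LYP-D3(BJ)/def2-SVP plus the class's median: the sum lay that near in eight of ten or more of the steps counted. This step's own two misses: 0.8 kcal/mol with nothing added, 0.6 kcal/mol with the median added (87.2 kcal/mol against 86.6 kcal/mol); the second is within the allowance. This step is itself among the 107 steps counted.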